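Which bonds have to be broken and made in this reaction: `O=[C:1]1[O:2][CH2:6][C@H:3]1c1ccccn1>>O=[C:1]=[O:2].c1ccc([CH:3]=[CH2:6])nc1`?

C3-C1 and C6-O2 are the two bonds that have to break. The step drawn here, read from left to right, is a loss of carbon dioxide from a beta-lactone ([2+2] cycloreversion to an alkene).

The reactant is a four-membered ring of C1, O2, C6 and C3, and the two bonds just named are opposite edges of that ring. C1 is the carbonyl carbon of the lactone: it carries a double-bonded oxygen outside the ring and has no hydrogen. O2 is the ring oxygen, bonded to C1 and C6. C6 is a methylene carbon with two hydrogens. C3 carries one hydrogen and a pyridine ring, joined through the ring carbon next to the nitrogen, and it is the one stereocentre drawn in the reactant. O2-C1 rises to a double bond, which gives `O=C=O`. C3-C6 rises to a double bond, the vinyl group of `C=Cc1ccccn1`, a product with no stereocentre.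

Every barrier is taken from the reactant at its lowest located minimum; a solvent model enters by single points alone, on the geometries optimised in the gas phase; barriers are told in electronic energy, at B3LYP-D3(BJ)/def2-SVP. In the gas phase this step's barrier is 36.6 kcal/mol; in a conductor-like polarizable continuum model of acetonitrile it is 36.1 kcal/mol, a shift of -0.5 kcal/mol with the change of medium. Taking the 172 counted steps of the class together, a median shift of -4.1 kcal/mol is found, and a span of -6.8 kcal/mol to -0.6 kcal/mol for eight of ten; this step, itself counted, lies above that span. As for a further step of this class, take 4.1 kcal/mol off the value in the gas phase, and the result estimates that step's barrier in the conductor-like model of acetonitrile, in most cases within 3.5 kcal/mol, the span's greatest distance from the median; what the margin covers is the shift's spread among the counted steps, not a model's error; the margin of this class is larger than half of its median shift (3.5 kcal/mol against 4.1 kcal/mol): in eight of ten counted steps the barrier shifts the same way, by -6.8 kcal/mol at one end and -0.6 kcal/mol at the other. Worked through for this step, 36.6 kcal/mol less 4.1 kcal/mol equals 32.5 kcal/mol, while the conductor-like model of acetonitrile gives 36.1 kcal/mol, and that leaves 3.6 kcal/mol, outside the margin; with nothing taken off the gap would be 0.5 kcal/mol: on this step the rule does worse than leaving the barrier as it is.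

How often such an estimate holds was counted on some computed cases of the class; for further cases it may hold less often.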